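The drawn reaction is `C(NC[C:9]#[CH:3])(=O)/C(=N/OC)C#N.c1cc(OC)ccc1[N:6]=[N+:5]=[N-:2]>>c1(-[n:6]2[cH:3][c:9](CNC(/C(C#N)=N/OC)=O)[n:2][n:5]2)ccc(cc1)OC`. In the substrate, C3 is the terminal alkyne carbon and bears a hydrogen, while C9 carries the methylene group bonded to the amide nitrogen. The amide carbonyl carbon carries a further carbon with a cyano group and an oxime ether. In the anisyl azide, N6 is bonded to the aryl ring, N5 is the central nitrogen and N2 is the terminal one, and a methoxy group stands para to N6. The bonds C3-N6 and C9-N2 form, and the triazole ring of the product closes. As drawn, the step is a cycloaddition of an azide to a terminal alkyne that gives the 1,4-triazole.

The forecaster had the drawings, the bonds that change, the method and what was asked, but no number. The forecaster reasoned that the amide, cyano and oxime ether groups would pull only mildly on the triple bond across the methylene spacer. It expected the alkyne to behave much like a simple propargyl alkyne. The forecaster judged that the methoxy group would matter only modestly. It thought that bending the azide and the alkyne into their reacting shapes would be the main cost in the barrier. It expected orbital interaction to repay this cost only in part. Dispersion attraction between the partners should lower the barrier slightly. The forecaster reasoned that N6 would run slightly ahead at the unhindered C3. It expected C3-N6 to be the shorter forming bond and C9-N2 the longer.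

Energies and geometries were obtained with a neural network potential, OrbMol v2. The potential imitates ωB97M-V with def2-TZVPD. Energies and geometries both carry a correction from a small network taught on related steps at the potential's target DFT level. The scale is gas-phase electronic energy, from the separated molecules. The step comes with an energy change of -74.3 kcal/mol, between the isolated, relaxed molecules of both sides. For the height of the saddle point, the calculation returns an 18.8 kcal/mol barrier. The blind forecast of 17.0 kcal/mol for the barrier lay 1.8 kcal/mol too low. The path started from one initial conformer.

Now the bonds. GFN2-xTB yielded both the charges and the Wiberg bond orders. The saddle point has a C3-N6 bond order of 0.25 at the transition state and a C9-N2 bond order of 0.26. The same structure shows a C3-C9 bond order of 2.59, an N6-N5 bond order of 1.45 and an N5-N2 bond order of 2.07. The product has C3-N6 of length 1.35 Å at the path's end and C9-N2 at 1.36 Å at the product end of the path. The computed saddle point shows C3-N6 of length 2.13 Å. The forecast of 2.12 Å for C3-N6 turned out 0.01 Å too short. The same calculation places C9-N2 at 2.16 Å in the transition structure. The forecast of 2.25 Å for C9-N2 lay 0.09 Å too long.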